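Look at the board and read the groups at the reacting atoms: a hydroxyl group sits on a reacting carbon of the left molecule, an amino group on a reacting carbon of the right molecule, and methyl groups stand beside both, as you see in `C/[CH:2]=[CH:7]\O.C[C:8](N)=[C:3](C)[CH3:6]>>C[C:8](N)([C:3](C)=[CH2:6])[CH:2](C)[CH2:7]O`. A class here gathers steps in which the same bonds change; in this step a carbon-carbon bond forms, a carbon-hydrogen bond forms, a carbon-hydrogen bond breaks, a carbon-carbon single bond becomes a double bond and two carbon-carbon double bonds become single bonds; its fellow members are steps that start from two molecules, from a public data set, recomputed here. The sorting looks at the changing bonds and at which of them share an atom, at nothing beyond in the molecules; the members hold up to 10 non-hydrogen atoms.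

Which molecules meet here? The enol `C/[CH:2]=[CH:7]\O` has its double bond between C2 and C7; C2 carries a methyl group and one hydrogen, and C7 carries the hydroxyl group and one hydrogen. The enamine `C[C:3]([CH3:6])=[C:8](C)N` has its double bond between C8 and C3; C8 carries the amino group and a methyl group, while C3 carries two methyl groups, and the carbon of one of them is C6, which holds H6.

Which bonds change? C8-C2 forms, and this new bond joins the carbon with the amino group to the enol carbon with the methyl group. C6-H6 breaks, and H6-C7 forms at the carbon with the hydroxyl group. C6-C3 rises to a double bond, while C8-C3 and C7-C2 each drop to a single bond. At the saddle point the reacting atoms H6, C7, C2, C8, C3 and C6 form a ring of six atoms.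

What is new in the product `[CH2:6]=[C:3](C)[C:8](C)(N)[CH:2](C)[CH2:7]O`? C7 now bears two hydrogens beside its hydroxyl group, C8 holds four non-hydrogen neighbours, the amino nitrogen among them, and C6 is a methylene end on C3.

Counted from the separated molecules: electronic energies, gas phase, geometries from B3LYP-D3(BJ)/def2-SVP throughout. The barrier of this step: 37.3 kcal/mol at B3LYP-D3(BJ)/def2-SVP; 45.2 kcal/mol at ωB97M-V/def2-TZVP; the move, +7.9 kcal/mol. Of its class 41 steps are computed alike: for them that move has a median of +8.4 kcal/mol, and eight of ten lie between +7.5 kcal/mol and +10.1 kcal/mol: this step lies inside that span. For a next step of this class computed alike, add the class's median to its barrier at B3LYP-D3(BJ)/def2-SVP and allow 1.7 kcal/mol either way for the barrier at ωB97M-V/def2-TZVP: eight of ten or more of the counted steps lay inside. On this step itself the barrier at B3LYP-D3(BJ)/def2-SVP lies 7.9 kcal/mol from the one at ωB97M-V/def2-TZVP; the median added brings it to 45.7 kcal/mol, 0.5 kcal/mol away: within the allowance. This step belongs to the 41 steps counted.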